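Student: How high is the barrier for `C[C:1](O)=[O:6].C=C[CH:8]([NH2:7])[CH3:9]>>[H]/[N:7]=[CH:8]/C=C.C[C:1](O)([OH:6])[CH3:9]`, and what does its transition state look like?

Tutor: Seeing these structures, one would think first of a whole methyl group on the move. Let us name the players. Partner A is `C=C[CH:8]([CH3:9])[NH2:7]`, which bears H7, N7, C8 and C9, and partner B is `C[C:1](=[O:6])O`, which bears C1 and O6. In partner A, C8 carries the methyl carbon C9, the nitrogen N7 and a vinyl group, and N7 holds H7. In partner B, C1 is the carbonyl carbon of the acid, doubly bonded to O6, and it also carries a methyl group and a hydroxyl group.

Now compare the two sides of the reaction. C1-C9 forms and O6-H7 forms, while C9-C8 breaks and H7-N7 breaks. C8-N7 rises to a double bond, and C1-O6 drops to a single bond. C1 ends up with two methyl groups and two hydroxyl groups, and the vinyl group stays on C8. The reacting atoms form a ring of six atoms at the transition state, running C1, O6, H7, N7, C8, C9 and back to C1.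

So what could one say with no computer at hand? The forecaster reasoned that a methyl group would have no lone pair and no pi system to bridge two centres. It reasoned that the migrating carbon would pass through a roughly trigonal arrangement with a partly broken bond on each side. The forecaster expected alkyl transfers between neutral closed-shell molecules to cost far more than proton or hydride shifts. The forecaster inferred that the unassisted carbon migration would set the height of the barrier. The transfer of H7 was expected to be the easier part of the step. H7 should stand close to the midpoint between N7 and O6 at the saddle point, somewhat nearer oxygen. The forecaster argued that the products should lie uphill, since a strong carbonyl pi bond would be spent and a weaker carbon-nitrogen double bond would be gained. The forecaster concluded that an uphill shift of this kind should put the transition state on the product side. C9-C8 would then be stretched beyond any bonding distance at that point.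

Now let us walk through the calculation, one question at a time. Does anything stop along the way? The path runs in one stage, and the saddle point has a single imaginary frequency of 584i cm-1.

Take the bond that has to go. The optimised path has C9-C8 at 1.53 Å at the reactant end of the path and C9-C8 at 2.51 Å at the transition state. The forecast of 2.12 Å for C9-C8 was 0.39 Å too short.

On the receiving side of the methyl carbon, the path offers C1-C9 at 1.53 Å at the product end of the path and C1-C9 at 2.18 Å at the transition state. Turn next to the moving hydrogen. Its link to nitrogen shows H7-N7 at 1.02 Å at the reactant end of the path and H7-N7 at 1.08 Å at the transition state. For its contact with oxygen there are O6-H7 at 0.99 Å at the product end of the path and O6-H7 at 1.48 Å at the transition state. The forecast of 1.25 Å for O6-H7 was 0.23 Å too short.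

Lengths of different bonds are hard to set side by side, so we need a common yardstick. Here the charges are IAO charges and the bond orders are of Wiberg's kind, in the IAO basis, at B3LYP-D3(BJ)/def2-SVP. The two carbon-carbon contacts at the saddle point have a C9-C8 bond order of 0.24 at the transition state and a C1-C9 bond order of 0.43. The hydrogen's two contacts have an H7-N7 bond order of 0.69 and an O6-H7 bond order of 0.20. The two bonds that change order stand with a C8-N7 bond order of 1.49 and a C1-O6 bond order of 1.41.

Charges sit on the same atoms, so look at the two ends of the hydrogen's journey. The calculation places -0.57 e on N7 at the reactant end of the path and -0.38 e on N7 at the transition state. For oxygen the pair is -0.47 e on O6 at the reactant end of the path and -0.57 e on O6 at the transition state.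

How far has each bond come, then? C9-C8 has covered 76% of the way to its product bond order, and C1-C9 has covered 44% of the way to its product bond order. On the hydrogen's side, H7-N7 has covered 26% of the way to its product bond order, and O6-H7 has covered 23% of the way to its product bond order. Over the whole ring, the four forming and breaking bonds have made 42% of their change in bond order on average. The blind forecast that the transition state would be late does not hold: this is a central transition state.

Now for the energy. The level is M06-2X/def2-TZVP//B3LYP-D3(BJ)/def2-SVP in the gas phase and the energies are given in electronic energy, unless something else is named; a barrier is counted from the complex of the two partners. Start with what each partner pays at the saddle point: the electronic distortion energy of partner B at B3LYP-D3(BJ)/def2-SVP in the gas phase, 18.5 kcal/mol, is smaller than that of partner A, 81.8 kcal/mol. Those two costs meet the attraction between the partners, and the 81.8 kcal/mol of electronic energy to distort partner A, the 18.5 kcal/mol of electronic energy to distort partner B and the electronic interaction energy of -32.7 kcal/mol between them add up to the barrier of 67.6 kcal/mol in electronic energy above the separated molecules at B3LYP-D3(BJ)/def2-SVP in the gas phase. The two ends of the path are separated by a reaction energy in electronic energy between the minima at the two ends of the path at M06-2X/def2-TZVP//B3LYP-D3(BJ)/def2-SVP in the gas phase that comes to 14.6 kcal/mol. That leaves your first question, and the climb itself comes out as a barrier of 84.3 kcal/mol in electronic energy above the complex of the two partners at M06-2X/def2-TZVP//B3LYP-D3(BJ)/def2-SVP in the gas phase. The blind forecast of 63.0 kcal/mol for the barrier in electronic energy above the complex of the two partners at M06-2X/def2-TZVP//B3LYP-D3(BJ)/def2-SVP in the gas phase was 21.3 kcal/mol too low.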